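A: Look at the amino member as drawn, `C/[CH:4]=[C:7](/O)[N:2](O)[C:6](N)=O`. N2 bears a hydroxyl group, the acyl carbon C6 and the enol carbon C7. C7 bears a hydroxyl group and is doubly bonded to C4, which has a methyl group and a hydrogen.

B: And the product?

A: `C[C@H:4]([C:6](N)=O)/[C:7](O)=[N:2]/O`. Between the two drawings C6-C4 forms and N2-C6 breaks. N2-C7 rises to a double bond, and C7-C4 drops to a single bond. The four reacting atoms make a ring of four at the saddle point.

B: What is changed in the other member?

A: Only the group on C6. The hydrogen member is `C/[CH:4]=[C:7](/O)[N:2](O)[CH:6]=O`, with a hydrogen where the amino group stood. The change sits directly on an atom that gains one bond and gives up another.

B: What would one say from the structures alone?

A: The forecaster pictured the step as an attack of the enol carbon on the carbonyl carbon. It reasoned that an amino lone pair would feed into the carbonyl group and leave C6 a poorer target. The forecaster argued, mistakenly, that the same donation would also make the bond from C6 to nitrogen costlier to break; in fact that donation competes with N2's own and tends to weaken N2-C6. It also thought that the amino group would take up room in the tight four-membered ring. The forecaster concluded that the hydrogen member should have the easier step, by a clear margin.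

B: Before any energies, the conventions.

A: For everything below, barriers are counted from the reactant as the data set optimised it on its own; unless something else is named they are given in electronic energy, in the gas phase, at B3LYP-D3/TZVP. The energies are the RGD1 data set's own, at B3LYP-D3/TZVP; the set assigned each saddle point to its reaction with a trained classifier and reports no path followed from any of them at a DFT level; bond orders and charges are ours, at B3LYP-D3(BJ)/def2-SVP on the data set's geometries.

B: Then the two barriers.

A: The calculation gives this much: the barrier in electronic energy at B3LYP-D3/TZVP in the gas phase (above the reactant as the data set optimised it on its own) of the amino member lies 5.3 kcal/mol above that of the hydrogen member. On which member it is: the blind forecast that the hydrogen member would have the lower barrier holds: the barrier in electronic energy at B3LYP-D3/TZVP in the gas phase (above the reactant as the data set optimised it on its own) for the hydrogen member, 41.6 kcal/mol, is lower than that for the amino member, 46.9 kcal/mol. On the size of the gap: the blind forecast of 4.0 kcal/mol for the gap by which the hydrogen member would lie below the other, both barriers taken in electronic energy at B3LYP-D3/TZVP in the gas phase (above the reactant as the data set optimised it on its own), came out 1.3 kcal/mol too small, which counts as a hit.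

B: Now the saddle points. The group stands on C6. What of its charge?

A: A word on terms: by bond order is meant the Wiberg bond order in the IAO basis, by charge the IAO charge, at B3LYP-D3(BJ)/def2-SVP on the data set's geometries. By the calculation, the charge on C6 at the transition state of the amino member, 0.46 e, is more positive than that at the transition state of the hydrogen member, 0.25 e.

B: And its new partner, C4?

A: There the calculation finds that the charge on C4 at the transition state of the amino member, -0.33 e, is more negative than that at the transition state of the hydrogen member, -0.27 e.

B: What of the breaking bond and N2?

A: By the calculation, the two members are about the same in the N2-C6 distance and the charge on N2, all at the transition state.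

B: How far along do the saddle points sit?

A: The calculation finds that the transition state is early in both members.

B: And where do the two steps come out in energy?

A: The calculation finds that the reaction energy in electronic energy at B3LYP-D3/TZVP in the gas phase (between the molecules of the two sides, each as the data set optimised it on its own) for the amino member, -17.0 kcal/mol, is lower than that for the hydrogen member, -3.0 kcal/mol.

B: That leaves the forming bond. How do the lengths stand at the transition state?

A: The calculation finds that C6-C4 at the transition state of the hydrogen member, 2.03 Å, is shorter than that bond at the transition state of the amino member, 2.12 Å.

B: Does that distance go along with the barrier here?

A: In this pair the lower barrier in electronic energy at B3LYP-D3/TZVP in the gas phase goes with the shorter C6-C4 distance at the transition state.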